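Start by reading the groups off the two molecules as drawn: `C/[N+:5]([O-:3])=[CH:1]/c1ccccc1Cl.N#C[C:6]#[C:4]C#N>>C[N:5]1[O:3][C:4](C#N)=[C:6](C#N)[C@H:1]1c1ccccc1Cl`. As drawn, from left to right, this step is a 1,3-dipolar cycloaddition of a nitrone to an alkyne.

What sits on the three nitrone atoms that react? C1 carries one hydrogen and a phenyl ring with a chlorine on the ring carbon next to the point of attachment. N5, in the middle, carries a methyl group and the formal positive charge. O3, at the other end, carries the formal negative charge and no further group.

Now the alkyne. You have two carbons, C6 and C4, joined by a triple bond, and each of them carries one cyano group. The molecule has the same group at both ends of that triple bond, and the labels are what tell the two carbons apart.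

Which atoms meet? Read the labels on both sides of the arrow. C1 is joined to C6 in the product, so the bond C1-C6 forms. O3 is joined to C4, so the bond O3-C4 forms. That is two new bonds, one carbon-carbon and one carbon-oxygen.

And what gives way? The double bond C1-N5 drops to a single bond, and the triple bond C6-C4 drops to a double bond.

What do you have at the end? The two molecules have become one, with a new ring of five atoms running N5, O3, C4, C6, C1. The formal charges on N5 and O3 are gone, C4 and C6 each keep their cyano group, and C1, still bearing its hydrogen and its chlorinated phenyl ring, is drawn with a defined configuration.

Gas phase, electronic energies, barriers from the separated molecules; the geometries come from B3LYP-D3(BJ)/def2-SVP. The barrier of this step: 3.8 kcal/mol at B3LYP-D3(BJ)/def2-SVP; 6.0 kcal/mol at ωB97M-V/def2-TZVP; the move, +2.2 kcal/mol. In its class, 194 steps computed alike, the same change comes to +4.8 kcal/mol in the median and to between +3.5 kcal/mol and +5.6 kcal/mol in eight of ten: this step lies under the lower end of that span. What to allow for on a next step of this class computed alike: 1.3 kcal/mol around the barrier at B3LYP-D3(BJ)/def2-SVP with the class's median added, as in eight of ten or more of these steps. Held against this step: the sum, 8.6 kcal/mol, lies 2.6 kcal/mol from the barrier at ωB97M-V/def2-TZVP, 6.0 kcal/mol: outside the allowance.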